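`C[N:7]=[N+:2]=[N-:1].CCOC(=O)[CH:6]=[C:4](C)C`

Both reactions start from the same azide, `C[N:7]=[N+:2]=[N-:1]`, and in both it adds across a carbon-carbon double bond whose end C4 bears two methyl groups. In both, two bonds form, N7-C4 and N1-C6, C4-C6 and N2-N7 drop to single bonds, and a five-membered ring of C4, C6, N1, N2 and N7 closes. What differs is the group on C6. The ethoxycarbonyl member is `C[N:7]=[N+:2]=[N-:1].CCOC(=O)[CH:6]=[C:4](C)C>>CCOC(=O)[C@H:6]1[N:1]=[N:2][N:7](C)[C:4]1(C)C`, with the group joined to C6 through its carbonyl carbon. The phenoxy member is `C[N:7]=[N+:2]=[N-:1].C[C:4](C)=[CH:6]Oc1ccccc1>>C[N:7]1[N:2]=[N:1][C@@H:6](Oc2ccccc2)[C:4]1(C)C`, with the group joined to C6 through oxygen. The exchange therefore sits directly on an atom that gains a bond, and C4, the other carbon that gains one, is its neighbour.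

Two questions are open. What does this exchange do to the barrier? And does the response appear at the bond on C6, at the bond on C4, or at both?

For the energies, the setting, unless another is named: electronic energy, ωB97M-V/def2-TZVP//B3LYP-D3(BJ)/def2-SVP, the gas phase, with a barrier measured from the separated molecules. In this setting, going from the ethoxycarbonyl member to the phenoxy member raises the barrier in electronic energy above the separated molecules at ωB97M-V/def2-TZVP//B3LYP-D3(BJ)/def2-SVP in the gas phase by 4.5 kcal/mol, from 18.3 kcal/mol to 22.8 kcal/mol.

At the saddle point of each member the reacting atoms form a ring of five atoms. The inquiry starts with N1-C6, the bond at the carbon that carries the varied group. At this bond, N1-C6 at the transition state of the phenoxy member, 2.16 Å, is shorter than that bond at the transition state of the ethoxycarbonyl member, 2.20 Å. The neighbouring carbon C4 raises the next question, and N7-C4 is the bond to examine. Here, N7-C4 at the transition state of the phenoxy member, 2.18 Å, is longer than that bond at the transition state of the ethoxycarbonyl member, 2.08 Å.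

Within each member, the two distances can also be read side by side. N1-C6 at the transition state of the ethoxycarbonyl member, 2.20 Å, is longer than N7-C4, 2.08 Å, and N7-C4 at the transition state of the phenoxy member, 2.18 Å, and N1-C6, 2.16 Å, are about the same.

How far has each bond come in terms of its computed order? For this question, by bond order is meant the Wiberg bond order in the IAO basis, at B3LYP-D3(BJ)/def2-SVP. On this measure, N7-C4 and N1-C6 are about equally far along at the transition state of the ethoxycarbonyl member. Across the pair, the two members are about the same in the mean share of their change in bond order that the two forming bonds have made and the synchronicity, all at the transition state. As for the position of the saddle point on the path, the transition state is early in both members.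

Where does the step end? Both paths finish at the drawn ring, and the two sides of each reaction can be set against one another. The reaction energy in electronic energy between the separate, relaxed molecules of the two sides at ωB97M-V/def2-TZVP//B3LYP-D3(BJ)/def2-SVP in the gas phase for the phenoxy member, -31.9 kcal/mol, is lower than that for the ethoxycarbonyl member, -27.1 kcal/mol.

The calculation used for the geometries supplies a second pair of barriers: the barrier in electronic energy above the separated molecules at B3LYP-D3(BJ)/def2-SVP in the gas phase for the phenoxy member, 16.0 kcal/mol, is higher than that for the ethoxycarbonyl member, 12.9 kcal/mol.

Does the N7-C4 distance at the transition state go along with the barrier here?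

In this pair the lower barrier in electronic energy above the separated molecules at ωB97M-V/def2-TZVP//B3LYP-D3(BJ)/def2-SVP in the gas phase goes with the shorter N7-C4 distance at the transition state.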